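Start with the ketone `C[C@@H:1]1[C:9](=[O:4])[CH2:3][CH:5]=[C:2]1c1ccc(Br)cc1`, a five-membered carbon ring. Its carbonyl carbon C9, double-bonded to O4, has two neighbours in the ring. On one side stands C1, a stereocentre that bears a methyl group and one hydrogen. On the other side stands C3, a methylene with two hydrogens. C1 is also bonded to C2, and C2 carries the para-bromophenyl group. C2 is double-bonded to C5, which bears one hydrogen and is bonded to C3. So the ring runs C1, C9, C3, C5, C2 and back to C1, and its one alkene lies across the ring from the carbonyl carbon. With the labels on, the reaction is `C[C@@H:1]1[C:9](=[O:4])[CH2:3][CH:5]=[C:2]1c1ccc(Br)cc1>>C/[CH:1]=[C:2](\c1ccc(Br)cc1)[CH:5]=[CH2:3].[C-:9]#[O+:4]`. The step drawn here, read from left to right, is a cheletropic loss of carbon monoxide from a cyclic ketone to a diene.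

The bromine stands on the aryl ring, opposite the bond to C2, and no bond to it changes. C1-C9 breaks and C3-C9 breaks. No new bond forms as drawn; the other changes are changes of order. C9 leaves the ring with O4 as carbon monoxide, and C9-O4 rises to a triple bond. The remaining four ring carbons make an open chain. C1-C2 rises to a double bond, C5-C3 rises to a double bond, and C2-C5 drops to a single bond. In the diene `[CH2:3]=[CH:5]/[C:2](=[CH:1]/C)c1ccc(Br)cc1`, C1 bears the methyl group and one hydrogen, C3 is a terminal methylene, and C2 keeps the aryl ring, with the methyl group and the aryl ring on the same side of C1-C2 as drawn. The stereocentre at C1 is gone.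

Counted from the reactant at its lowest located minimum: electronic energies, gas phase, geometries from B3LYP-D3(BJ)/def2-SVP throughout. 54.7 kcal/mol at B3LYP/def2-SVP, 53.6 kcal/mol at B3LYP-D3(BJ)/def2-SVP: this step's barrier moves by -1.1 kcal/mol between the two. Of its class 378 steps are computed alike: for them that move has a median of -1.1 kcal/mol, and eight of ten lie between -1.8 kcal/mol and -0.6 kcal/mol: this step lies inside that span. What to allow for on a next step of this class computed alike: 0.7 kcal/mol around the barrier at B3LYP/def2-SVP with the class's median added, as in eight of ten or more of these steps. Held against this step: the sum, 53.6 kcal/mol, lies 0.0 kcal/mol from the barrier at B3LYP-D3(BJ)/def2-SVP, 53.6 kcal/mol: inside the allowance.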